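I start with what the forecaster could see. It had the structures, the bond that changes, the level and the medium. It had no number from the calculation, so the barrier, the lengths and the look of the transition state all lay out of its sight.

Here is the step as drawn: `FC(F)(F)[C:2](=[N+:1]=[N-:8])/[CH:5]=[N:6]/C1OCCO1>>FC(F)(F)[c:2]1[n:1][n:8][n:6](C2OCCO2)[cH:5]1`.

The step drawn here, read from left to right, is a ring closure of an alpha-diazoimine to a 1,2,3-triazole.

I read the labels atom by atom. C2 carries the trifluoromethyl group and the diazo unit. N1 is the middle nitrogen of that unit, with a formal plus charge. N8 is the terminal nitrogen, with a formal minus charge. C5 carries one hydrogen and is joined to C2 on one side and to N6 on the other. N6 is the imine nitrogen, and it carries the dioxolanyl ring. One bond forms, N6-N8. No bond is drawn as breaking. The new ring runs through N1, C2, C5, N6 and N8. The product `FC(F)(F)c1cn(C2OCCO2)nn1` has a five-membered ring.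

Now I follow the forecaster. The forecaster reasoned that this would be a pericyclic closure of a six-electron chain. The forecaster pictured the lone pair on N6 reaching toward N8 in the ring plane. It reasoned that such a closure would avoid the twisting of ordinary electrocyclizations. The forecaster argued that the aromatic ring would drive the step strongly downhill. The forecaster thought the trifluoromethyl group would polarize the diazo unit and make N8 the electrophilic partner. N6 would then be the nucleophile, with the dioxolanyl group neither conjugating nor hindering. The forecaster assumed that the rotation needed to bring N6 and N8 together would cost little. These factors were all expected to ease the barrier. The forecaster expected an early transition state because the product would be much more stable than the reactant. It expected the new bond to be still long at that point.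

I leave the forecast there and turn to the calculation, one question at a time.

What does the path look like? The path runs in two stages through a single transition state, with no minimum between them. The saddle point carries a single imaginary frequency of 161i cm-1.

How high is the climb? I fix one convention before I answer: unless the sentence names something else, read every energy as electronic energy with zero-point energy at PBE0-D3(BJ)/def2-TZVP on geometries from B3LYP-D3(BJ)/def2-SVP in the gas phase and every barrier as measured from the minimum at the reactant end of the path. The calculation arrives at a barrier that comes to 7.4 kcal/mol in electronic energy with zero-point energy above the minimum at the reactant end of the path at PBE0-D3(BJ)/def2-TZVP//B3LYP-D3(BJ)/def2-SVP in the gas phase. The blind forecast of 14.0 kcal/mol for the barrier in electronic energy with zero-point energy above the minimum at the reactant end of the path at PBE0-D3(BJ)/def2-TZVP//B3LYP-D3(BJ)/def2-SVP in the gas phase came out 6.6 kcal/mol too high.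

The whole step carries a -23.0 kcal/mol reaction energy in electronic energy with zero-point energy between the minima at the two ends of the path at PBE0-D3(BJ)/def2-TZVP//B3LYP-D3(BJ)/def2-SVP in the gas phase.

Now the new bond itself. The optimised structure has N6-N8 measuring 2.30 Å at the transition state. The forecast of 2.08 Å for N6-N8 came out 0.22 Å too short. The finished ring has N6-N8 measuring 1.35 Å at the product end of the path.

Next I look at the electrons, and I fix the terms: by bond order is meant the Wiberg bond order in the IAO basis, by charge the IAO charge, at B3LYP-D3(BJ)/def2-SVP. On the imine nitrogen I set a charge of -0.34 e on N6 at the reactant end of the path beside a charge of -0.30 e on N6 at the transition state. On the terminal nitrogen I set a charge of -0.03 e on N8 at the reactant end of the path beside a charge of -0.01 e on N8 at the transition state.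

How far have the bonds come at the saddle point? Along the chain I read C5-C2 with a bond order of 1.17 and N6-C5 with a bond order of 1.74. In the diazo unit stands N1-N8 with a bond order of 2.25. The new bond shows N6-N8 with a bond order of 0.29. N6-N8 has covered 20% of the way to its product bond order. The blind forecast that the transition state would be early holds: the transition state is early.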